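`C[C:5]1(CO)[CH2:7][O:6][CH2:9]1`

What has to happen to C5-C7, C9-O6, C5-C9 and C7-O6 in `C[C:5]1(CO)[CH2:7][O:6][CH2:9]1>>C[C:5](CO)=[CH2:9].[O:6]=[CH2:7]`? A class here gathers steps in which the same bonds change; in this step a carbon-carbon bond breaks, a carbon-oxygen bond breaks, a carbon-carbon single bond becomes a double bond and a carbon-oxygen single bond becomes a double bond; its fellow members are steps that start from one molecule, from two public data sets, recomputed here. For the class it counts which bonds change and which of them share an atom, nothing else in the molecule; no member has more than 9 non-hydrogen atoms.

What does the reactant look like around these bonds? It is an oxetane, a saturated ring of four atoms with one oxygen in it. Going round the ring, O6 is bonded to the methylene carbons C7 and C9, and each of these is bonded to C5. C5 stands opposite O6 in the ring. It is a quaternary carbon, and beyond its two ring bonds it bears a methyl group and a hydroxymethyl group. C7 and C9 each carry two hydrogens.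

Which bond goes with which change? C5-C7 breaks, and C9-O6 breaks. These two bonds stand opposite each other in the ring, and losing them cuts the ring into two pieces. C5-C9 rises to a double bond, and C7-O6 rises to a double bond as well.

What comes out? One product is formaldehyde, with C7 as its carbonyl carbon and O6 as its oxygen. The other is an allylic alcohol, in which C9 is a terminal methylene and C5 is the alkene carbon bearing the methyl and hydroxymethyl groups.

Counted from the minimum at the reactant end of the path: electronic energies, gas phase, geometries from B3LYP-D3(BJ)/def2-SVP throughout. -0.4 kcal/mol: by so much this step's barrier moves from B3LYP/def2-SVP, 69.6 kcal/mol, to B3LYP-D3(BJ)/def2-SVP, 69.2 kcal/mol. Its class, 99 steps computed alike, has a median of -0.5 kcal/mol for that change, with eight of ten from -0.8 kcal/mol to -0.2 kcal/mol: this step lies inside that span. The barrier at B3LYP-D3(BJ)/def2-SVP of a next step computed alike is estimated by its barrier at B3LYP/def2-SVP with the class's median added, give or take 0.3 kcal/mol: of the steps counted, eight of ten or more bear that out. If nothing is added, this step's barrier at B3LYP/def2-SVP is 0.4 kcal/mol off the one at B3LYP-D3(BJ)/def2-SVP; with the median added the sum reads 69.1 kcal/mol and misses by 0.1 kcal/mol: within the allowance. The 99 steps counted include this step.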